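`[CH:6]#[N+:3][O-:8].COC(=O)[C:1](CO)=[CH2:7]`

Look at the ring of atoms in which the bonds change, because everything today happens there. At the saddle point the reacting atoms form a ring of five: C6, N3 and O8 from one molecule, C1 and C7 from the other. The whole step is `[CH:6]#[N+:3][O-:8].COC(=O)[C:1](CO)=[CH2:7]>>COC(=O)[C@:1]1(CO)[CH:6]=[N:3][O:8][CH2:7]1`.

Who brings what? The three-atom partner is `[CH:6]#[N+:3][O-:8]`, a carbon end C6, a positively charged N3 in the middle and a negatively charged O8 at the other end. The two-atom partner is `COC(=O)[C:1](CO)=[CH2:7]`. Here C1 carries both the methyl ester group and the hydroxymethyl group, while C7 is a plain methylene end.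

Which bonds must be made? C6-C1 forms and O8-C7 forms, and that makes two new bonds. Inside the partners, C6-N3 drops to a double bond, and C1-C7 drops to a single bond. The outcome is `COC(=O)[C@:1]1(CO)[CH:6]=[N:3][O:8][CH2:7]1`, a heterocycle in which C1 has become a stereocentre with four different neighbours. The calculation labels the ester carbonyl group s-trans to the reacting C1-C7 double bond at this saddle point.

Now to the real subject of the hour. The saddle point and the minima on both sides were optimised at B3LYP-D3(BJ)/def2-SVP in the gas phase, and every other level you will hear about is a single point on those structures. What do you want to know? How high is the barrier at the level of the optimisation? What do the other four levels make of it? And by how much does each of them differ from the first?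

One convention before any number: energies are given in electronic energy at B3LYP-D3(BJ)/def2-SVP in the gas phase, unless something else is named, and a barrier is counted from the separated molecules.

Start with the barriers themselves. According to the calculation, the barrier in electronic energy above the separated molecules in the gas phase, always with the saddle point and the minima on both sides as optimised at B3LYP-D3(BJ)/def2-SVP, comes to 6.7 kcal/mol at B3LYP-D3(BJ)/def2-SVP, 5.2 kcal/mol at B3LYP-D3(BJ)/6-31G(d), 10.4 kcal/mol at B3LYP-D3(BJ)/def2-TZVP, 9.4 kcal/mol at M06-2X/6-31G(d) and 10.3 kcal/mol at ωB97X-D/def2-SVP.

The reaction energies deserve a paragraph of their own. At the level of the optimisation you get a -40.8 kcal/mol reaction energy in electronic energy between the separate, relaxed molecules of the two sides at B3LYP-D3(BJ)/def2-SVP in the gas phase. The second level yields a -44.9 kcal/mol reaction energy in electronic energy between the separate, relaxed molecules of the two sides at B3LYP-D3(BJ)/6-31G(d)//B3LYP-D3(BJ)/def2-SVP in the gas phase. The third yields a -36.0 kcal/mol reaction energy in electronic energy between the separate, relaxed molecules of the two sides at B3LYP-D3(BJ)/def2-TZVP//B3LYP-D3(BJ)/def2-SVP in the gas phase. Then comes a -51.2 kcal/mol reaction energy in electronic energy between the separate, relaxed molecules of the two sides at M06-2X/6-31G(d)//B3LYP-D3(BJ)/def2-SVP in the gas phase. The list closes with a -47.1 kcal/mol reaction energy in electronic energy between the separate, relaxed molecules of the two sides at ωB97X-D/def2-SVP//B3LYP-D3(BJ)/def2-SVP in the gas phase.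

What remains? The shifts of the barrier against the level of the optimisation, in the same order of levels. Going from B3LYP-D3(BJ)/def2-SVP to B3LYP-D3(BJ)/6-31G(d)//B3LYP-D3(BJ)/def2-SVP, in electronic energy in the gas phase, lowers the barrier, counted from the separated molecules, by 1.5 kcal/mol. Going from B3LYP-D3(BJ)/def2-SVP to B3LYP-D3(BJ)/def2-TZVP//B3LYP-D3(BJ)/def2-SVP, in electronic energy in the gas phase, raises the barrier, counted from the separated molecules, by 3.7 kcal/mol. Going from B3LYP-D3(BJ)/def2-SVP to M06-2X/6-31G(d)//B3LYP-D3(BJ)/def2-SVP, in electronic energy in the gas phase, raises the barrier, counted from the separated molecules, by 2.7 kcal/mol. Going from B3LYP-D3(BJ)/def2-SVP to ωB97X-D/def2-SVP//B3LYP-D3(BJ)/def2-SVP, in electronic energy in the gas phase, raises the barrier, counted from the separated molecules, by 3.6 kcal/mol. Outside that comparison, for steps of this kind the more reliable ωB97M-V/def2-TZVP puts the reaction energy about 12 kcal/mol lower than B3LYP-D3(BJ)/def2-TZVP does, which would make it about -48 kcal/mol for this step. ωB97M-V/def2-TZVP also gives this step a barrier of 11.6 kcal/mol, though it may overshoot there.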